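`CO[CH:5]=[C:1]=O.CC(F)=[C:4]=[O:8]`

Two bonds have to be made. C5-C4 joins the methoxy-bearing carbon of `CO[CH:5]=[C:1]=O` to the central carbon of `CC(F)=[C:4]=[O:8]`, and C1-O8 joins the central carbon of `CO[CH:5]=[C:1]=O` to the oxygen of `CC(F)=[C:4]=[O:8]`. Among the bonds already present, none breaks as drawn. C5-C1 drops to a single bond and C4-O8 drops to a single bond. The atoms C5, C1, O8 and C4 end up in a four-membered ring in `CO[C@H:5]1[C:1](=O)[O:8]/[C:4]1=C(\C)F`: C5 carries the methoxy group and a hydrogen, C1 keeps its carbonyl oxygen, and C4 ends in a double bond to the carbon holding the methyl group and the fluorine. The step drawn here, read from left to right, is a [2+2] cycloaddition of two ketenes to a 4-alkylidene beta-lactone (the diketene type).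

The saddle point and the minima on both sides were optimised at B3LYP-D3(BJ)/def2-SVP in the gas phase; every other level below is a single point on those structures. How high is the barrier at the level of the optimisation? What do the two other levels give on the same structures? What reaction energy belongs to each level? And by how much does a single-point barrier differ from the one at the geometry's own level?

Energies are given in electronic energy at B3LYP-D3(BJ)/def2-SVP in the gas phase, unless something else is named, and a barrier is counted from the separated molecules. The saddle point of this step carries a 3.1 kcal/mol barrier in electronic energy above the separated molecules at B3LYP-D3(BJ)/def2-SVP in the gas phase. A single point on those optimised structures returns a 6.9 kcal/mol barrier in electronic energy above the separated molecules at B3LYP/6-31G(d)//B3LYP-D3(BJ)/def2-SVP in the gas phase. Another single point on them yields a 4.1 kcal/mol barrier in electronic energy above the separated molecules at M06-2X/6-31G(d)//B3LYP-D3(BJ)/def2-SVP in the gas phase.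

Now the whole step, from the two ketenes to the lactone. The optimised minima give a reaction energy in electronic energy between the separate, relaxed molecules of the two sides at B3LYP-D3(BJ)/def2-SVP in the gas phase that comes to -50.6 kcal/mol. The single point used for the second barrier gives a reaction energy in electronic energy between the separate, relaxed molecules of the two sides at B3LYP/6-31G(d)//B3LYP-D3(BJ)/def2-SVP in the gas phase that comes to -47.2 kcal/mol. The remaining single point gives a reaction energy in electronic energy between the separate, relaxed molecules of the two sides at M06-2X/6-31G(d)//B3LYP-D3(BJ)/def2-SVP in the gas phase that comes to -56.3 kcal/mol.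

That leaves the difference between levels for the barrier. In electronic energy in the gas phase, the change from B3LYP-D3(BJ)/def2-SVP to B3LYP/6-31G(d)//B3LYP-D3(BJ)/def2-SVP raises the barrier, counted from the separated molecules, by 3.8 kcal/mol.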